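`[H]/[N:3]=[C:6](/C)[C:5](N)=[C:4](C)C`

How far, and which way, is the barrier of this step corrected, and what margin do I keep on a further step of its class?

Start with the ring of four atoms that N3, C6, C4 and C5 form at the saddle point, and with the step as drawn: `[H]/[N:3]=[C:6](/C)[C:5](N)=[C:4](C)C>>C[C:4]1(C)[C:5]2(N)[NH:3][C:6]21C`.

Sorted by what happens to the bonds, this step stands with steps that start from one molecule, from a public data set, recomputed at one level, in which likewise a carbon-carbon bond forms, a carbon-nitrogen bond forms, a carbon-carbon double bond becomes a single bond and a carbon-nitrogen double bond becomes a single bond. In the steps of one class the same bonds change and the same ones share an atom; the members have at most 9 non-hydrogen atoms.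

The reactant is an open chain with two double bonds joined through a single bond. N3 bears one hydrogen and is double-bonded to C6. C6 carries a methyl group and is joined to C5. C5 carries an amino group and is double-bonded to C4, and C4 carries two methyl groups.

C6-C4 forms, a new bond between two carbons that are linked through C5 in the reactant. C5-N3 forms as well, and it ties the nitrogen to the carbon with the amino group. C5-C4 drops to a single bond, and C6-N3 drops to a single bond.

The product holds two three-membered rings that share one edge: C4, C5 and C6 make the all-carbon ring, and N3, C5 and C6 make the ring with the nitrogen. N3 is now a ring nitrogen with its hydrogen, C4 a ring carbon with two methyl groups, and C5 and C6 belong to both rings, with the amino group on C5 and a methyl group on C6.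

One level throughout, B3LYP-D3(BJ)/def2-SVP, gas phase, geometries and harmonic frequencies included; in this class one molecule passes through the saddle point; each barrier is taken from the minimum at the reactant end of the path.

The zero-point energy is the vibrational energy left at absolute zero; the saddle point's share less the starting point's is added to the electronic barrier.

This step's barrier is 75.1 kcal/mol in electronic energy and 73.0 kcal/mol with zero-point energy: a correction of -2.1 kcal/mol.

Over 77 counted steps of the class: a median correction of -1.9 kcal/mol, -2.8 kcal/mol to -0.5 kcal/mol for four in five; this step's correction lies inside that range.

With 1.9 kcal/mol taken off, the electronic barrier met the barrier with zero-point energy within 1.4 kcal/mol in at least four of five counted steps; the same serves for a further step of the class.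

Applied here the rule yields 73.2 kcal/mol, the calculation 73.0 kcal/mol; that leaves 0.2 kcal/mol, which is inside the margin.

How often such an estimate holds was counted on some computed cases of the class; for further cases it may hold less often.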